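`C/[N:8]=[N:7]\O.N[CH:3]=[O:9]`

Student: How far does the barrier of this ring closure move when the level of theory is changed?

Start with the ring in which the bonds change. At the saddle point the reacting atoms form a ring of four atoms: N7, N8, O9 and C3. Two of them come from `C/[N:8]=[N:7]\O`, where N8 carries the methyl group and N7 the hydroxyl group, and a double bond joins them. The other two come from `N[CH:3]=[O:9]`, where C3 carries the amino group and a hydrogen and is doubly bonded to O9.

Now read the product, `C[N:8]1[O:9][C@@H:3](N)[N:7]1O`. N7-C3 forms and N8-O9 forms. N7-N8 drops to a single bond, and C3-O9 drops to a single bond as well. Two molecules have become one, and C3 now holds four different neighbours: the amino group, a hydrogen, O9 and N7. The whole step is `C/[N:8]=[N:7]\O.N[CH:3]=[O:9]>>C[N:8]1[O:9][C@@H:3](N)[N:7]1O`.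

The saddle point and the minima on both sides of it were optimised at B3LYP-D3(BJ)/def2-SVP. Every other level is a single point on those same geometries. Here the reasoning needs an energy, and a convention comes with it: energies are given in electronic energy at B3LYP-D3(BJ)/def2-SVP in the gas phase, unless something else is named, and a barrier is counted from the separated molecules.

How high is the climb at the geometry's own level? The calculation gives a 71.9 kcal/mol barrier in electronic energy above the separated molecules at B3LYP-D3(BJ)/def2-SVP in the gas phase.

What happens to that number at the level named next, which keeps the basis set? The calculation gives a 75.6 kcal/mol barrier in electronic energy above the separated molecules at B3LYP/def2-SVP//B3LYP-D3(BJ)/def2-SVP in the gas phase. Set against the starting value, in electronic energy in the gas phase, the change from B3LYP-D3(BJ)/def2-SVP to B3LYP/def2-SVP//B3LYP-D3(BJ)/def2-SVP raises the barrier, counted from the separated molecules, by 3.8 kcal/mol.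

Then come the two levels with the other basis set. What does each of them make of the same climb? For one of them the calculation gives a 76.2 kcal/mol barrier in electronic energy above the separated molecules at M06-2X/def2-TZVP//B3LYP-D3(BJ)/def2-SVP in the gas phase. As for the shift, in electronic energy in the gas phase, the change from B3LYP-D3(BJ)/def2-SVP to M06-2X/def2-TZVP//B3LYP-D3(BJ)/def2-SVP raises the barrier, counted from the separated molecules, by 4.4 kcal/mol.

For the remaining level the calculation gives a 74.6 kcal/mol barrier in electronic energy above the separated molecules at ωB97M-V/def2-TZVP//B3LYP-D3(BJ)/def2-SVP in the gas phase. Against the geometry's own level, in electronic energy in the gas phase, the change from B3LYP-D3(BJ)/def2-SVP to ωB97M-V/def2-TZVP//B3LYP-D3(BJ)/def2-SVP raises the barrier, counted from the separated molecules, by 2.7 kcal/mol.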